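Start with the groups, read straight off the drawing: `CC(C)(C)O[C:2](=[CH2:1])[CH-:9][N+:6](C)=[CH2:4]>>CC(C)(C)O[C:2]1=[CH:9][N:6](C)[CH2:4][CH2:1]1`. A tert-butoxy group sits on C2, joined through its oxygen, and a methyl group sits on N6. C1 and C4 are methylene ends, two hydrogens each, and C9 carries a single hydrogen. The step drawn here, read from left to right, is a 1,5-electrocyclisation of a C-vinyl azomethine ylide.

Now the open molecule, `[CH2:1]=[C:2]([CH-:9][N+:6](=[CH2:4])C)OC(C)(C)C`, atom by atom. Its reacting chain runs C1, C2, C9, N6, C4, five atoms long, with a methylene at each end. As drawn, C1 is double-bonded to C2, and C4 is double-bonded to N6. N6 holds the formal plus charge. The formal minus charge stands on C9, the atom between the two double bonds. C9 thus has the carbon bearing the tert-butoxy group on one side and the nitrogen bearing the methyl group on the other. The reactant contains no ring.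

What has to change can be read from the two drawings. The two methylene ends join: C4-C1 forms as a new bond and closes the ring. C2-C1 drops to a single bond, N6-C4 drops to a single bond, and C9-C2 rises to a double bond. Count for my later self: one bond forms, none breaks, and three bonds change order. No hydrogen moves anywhere. C1 and C4 remain methylenes, and C9 keeps its hydrogen.

C4-C1 joins two carbons that carry hydrogens alone. The tert-butoxy group stands one atom away from C1, on C2, and the methyl group stands one atom away from C4, on N6.

The product, `C[N:6]1[CH:9]=[C:2](OC(C)(C)C)[CH2:1][CH2:4]1`, is a neutral dihydropyrrole, a five-membered ring made of C1, C2, C9, N6 and C4. Both formal charges are gone. The tert-butoxy group is still on C2, which is now double-bonded to C9. The methyl group is still on N6, now a neutral nitrogen with three single bonds: to C9, to C4 and to its methyl. Going round the ring, C1 and C4 are neighbouring methylenes, and C9 is the one ring carbon with a single hydrogen, standing between C2 and N6.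

At B3LYP-D3(BJ)/def2-SVP in the gas phase: electronic energies, counted from the minimum at the reactant end of the path; a bond's progress is the share made of its change in Wiberg bond order between the path's two ends. This step's barrier is 10.1 kcal/mol and its reaction energy -35.2 kcal/mol. At the saddle point C4-C1 measures 2.47 Å (bond order 0.42). The forming bond has come 31% of its way at the saddle point; the 95 steps of its class computed alike show a median of 31%, eight of ten between 30% and 33%: this step lies at that median. Of these steps the half with a reaction energy of -40.9 kcal/mol or under has its saddle points at a median of 31%, the other half at 32%: within a point of each other: in this class the two halves do not part; this step is of the less downhill half. Beside two other classes computed alike, from the most downhill on, each with its median reaction energy and the median of how far the bonds have come at its saddle points: this step's class, 95 steps: -40.9 kcal/mol, 31%; a four-electron ring opening of a 2H-oxete, 216 steps: -27.6 kcal/mol, 48%; a selenoxide syn elimination, 73 steps: -6.7 kcal/mol, 46%. A next step of this step's class has 2 points to allow for around the class's median: eight of ten or more of its steps keep within that.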